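`O=[S:6]1(=O)[CH2:5][CH:2]=[CH:8][C@@H:1]1c1ccc(C(F)(F)F)cc1`

Take the two bonds that have to break, C5-S6 and C1-S6, and read them off the reaction as drawn: `O=[S:6]1(=O)[CH2:5][CH:2]=[CH:8][C@@H:1]1c1ccc(C(F)(F)F)cc1>>O=[S:6]=O.FC(F)(F)c1ccc(/[CH:1]=[CH:8]\[CH:2]=[CH2:5])cc1`.

As drawn, from left to right, this step is a cheletropic loss of sulfur dioxide from a 3-sulfolene to a diene.

What do you have on the left? One molecule, `O=[S:6]1(=O)[CH2:5][CH:2]=[CH:8][C@@H:1]1c1ccc(C(F)(F)F)cc1`, with a five-membered ring made of S6, C5, C2, C8 and C1. S6 carries two doubly bonded oxygen atoms and stands between C5 and C1. What do you have on the right? Two molecules: sulfur dioxide, `O=S=O`, and the diene, `C=C/C=C\c1ccc(C(F)(F)F)cc1`.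

Now walk round the ring and see what each reacting atom bears. C5 is a methylene carbon, joined to S6 and to C2. C2 and C8 carry one hydrogen each and are joined by the double bond of the ring. C1 is joined to S6 and to C8, and it carries one hydrogen and an aryl group: a benzene ring with a trifluoromethyl group para to C1. C1 is a stereocentre as drawn. Which carbons hold the sulfur, then? Two different ones: C5 with its two hydrogens, and C1 with its hydrogen and the aryl group. The aryl group is the one substituent on the four carbons of the ring.

What happens to the bonds? C5-S6 breaks and C1-S6 breaks, and S6 leaves with its two oxygen atoms as sulfur dioxide. No two atoms that stood apart in the reactant end up bonded to each other. The chain of C5, C2, C8 and C1 stays in one piece, and what changes there is bond order. C5-C2 rises to a double bond. C8-C1 rises to a double bond. C2-C8 drops to a single bond. Count the double bonds in the chain: one on the left, two on the right. Where is the aryl group on the right? It is still on C1, at one end of the diene, and C5 is the methylene carbon at the other end. The diene is drawn with the aryl group and C2 cis across C8-C1.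

A bond's progress is the share made of its change in Wiberg bond order from end to end of the path; the energies, electronic, in the gas phase, at B3LYP-D3(BJ)/def2-SVP, count from the minimum at the reactant end of the path. This step's barrier is 18.7 kcal/mol and its reaction energy +3.3 kcal/mol. At the saddle point C5-S6 measures 2.24 Å (bond order 0.39) and C1-S6 measures 2.48 Å (bond order 0.25). At the saddle point the two breaking bonds have come 56% of their way on the mean; its class, 408 steps computed alike, has a median of 54%, with eight of ten from 50% to 58%: this step lies inside that span. Of these steps the half with a reaction energy of +1.1 kcal/mol or under has its saddle points at a median of 54%, the other half at 55%: within a point of each other: in this class the two halves do not part; this step is of the half with the higher reaction energies. Over 87 classes computed alike the classes' saddle points lie at a median of 27% in the most downhill third of the classes, by their median reaction energies (-107.9 kcal/mol to -31.5 kcal/mol), of 39% in the middle third and of 51% in the third at the uphill end (-9.5 kcal/mol to +39.7 kcal/mol); this step's class, at +1.1 kcal/mol, stands in the last third; for related steps textbooks know this direction, the more downhill the earlier the saddle point, as the Hammond postulate. A next step of this step's class has 4 points to allow for around the class's median: eight of ten or more of its steps keep within that. This step's barrier is better taken from ωB97M-V/def2-TZVP, which on the same geometries gives 34.0 kcal/mol. For steps of this kind ωB97M-V/def2-TZVP puts the reaction energy about 13 kcal/mol higher than B3LYP-D3(BJ)/def2-SVP does, which would make it about +16 kcal/mol for this step. At ωB97M-V/def2-TZVP the median reaction energy for this step's class would be about +14 kcal/mol in place of +1.1 kcal/mol.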